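A: The forecaster could see the structures, the bonds that change, the level and the medium; it saw no number of the calculation. The step as drawn is `O=[C:8]1[CH:2]=[C:9](c2ccccc2F)[C@H:3]1F>>O=[C:8]=[CH:2]/[C:9](c1ccccc1F)=[CH:3]/F`.

B: What stands on the left-hand side?

A: A four-membered ring with a carbonyl group in it. C8 carries the carbonyl oxygen, C3 carries a fluorine and a hydrogen, and C9 carries the fluorophenyl group, which has its own fluorine in the ortho position. The step drawn here, read from left to right, is an electrocyclic ring opening of a cyclobutenone to a vinylketene.

B: Which bonds are involved?

A: C8-C3 breaks. C8-C2 rises to a double bond. C9-C3 rises to a double bond. C2-C9 drops to a single bond.

B: What did the forecaster make of the ring?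

A: The forecaster thought the ring should hand back stored energy on opening. The forecaster reasoned that the fluorine on C3 should donate lone pairs into the orbital developing there.

B: And the group on C9?

A: The forecaster expected that group to conjugate with the forming system, though its ortho fluorine should twist it somewhat. The forecaster concluded that these effects should lower the barrier.

B: What picture of the saddle point came with that?

A: The forecaster pictured C8-C3 there as a bond that would be stretched past its reactant value and would stop short of full separation. It judged the position of the saddle point to be central because the electronic reorganization should be appreciable there.

B: Now the calculation. How high is the climb?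

A: Energies are given in electronic energy with zero-point energy at ωB97M-V/def2-TZVP//B3LYP-D3(BJ)/def2-SVP in the gas phase, unless something else is named, and a barrier is counted from the minimum at the reactant end of the path. The opening costs a 26.1 kcal/mol barrier in electronic energy with zero-point energy above the minimum at the reactant end of the path at ωB97M-V/def2-TZVP//B3LYP-D3(BJ)/def2-SVP in the gas phase. The blind forecast of 24.0 kcal/mol for the barrier in electronic energy with zero-point energy above the minimum at the reactant end of the path at ωB97M-V/def2-TZVP//B3LYP-D3(BJ)/def2-SVP in the gas phase came out 2.1 kcal/mol too low.

B: And the far end of the path?

A: Next comes a reaction energy in electronic energy with zero-point energy between the minima at the two ends of the path at ωB97M-V/def2-TZVP//B3LYP-D3(BJ)/def2-SVP in the gas phase that comes to 3.2 kcal/mol. The path has a single stage.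

B: What happens to the breaking bond along the way?

A: The optimised structures have C8-C3 measuring 1.57 Å at the reactant end of the path and C8-C3 measuring 2.11 Å at the transition state. The forecast of 2.10 Å for C8-C3 came out 0.01 Å too short, which counts as a hit.

B: What about the electrons at the two carbons of that bond?

A: By bond order is meant the Wiberg bond order in the IAO basis, by charge the IAO charge, at B3LYP-D3(BJ)/def2-SVP. The carbonyl end goes from C8 with a charge of 0.35 e at the reactant end of the path to C8 with a charge of 0.38 e at the transition state. The fluorine-bearing end goes from C3 with a charge of 0.12 e at the reactant end of the path to C3 with a charge of 0.05 e at the transition state.

B: And the four changing bonds at the saddle point?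

A: The breaking bond shows a bond order of 0.39 for C8-C3. Around it the calculation has a bond order of 1.37 for C8-C2, a bond order of 1.31 for C9-C3 and a bond order of 1.32 for C2-C9.

B: Where does that place the saddle point on the path?

A: C8-C3 stands at 59% of its change in bond order. The blind forecast that the transition state would be central holds: the saddle point is central.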